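`CC[S@@:8](=O)[O:6][CH2:2][C:7]#[C:5]c1ccccc1OC`

In the reactant, S8 carries an ethyl group, a doubly bonded oxygen without a label and the singly bonded O6, and it is drawn as a stereocentre. O6 links S8 to the methylene carbon C2, and C2 is joined to the alkyne carbon C7. The other alkyne carbon, C5, carries a benzene ring with a methoxy group on the ring position next to the point of attachment. The reaction as drawn is `CC[S@@:8](=O)[O:6][CH2:2][C:7]#[C:5]c1ccccc1OC>>CC[S:8](=O)(=[O:6])[C:5](c1ccccc1OC)=[C:7]=[CH2:2]`. As drawn, from left to right, this step is a [2,3] rearrangement of a propargyl sulfinate to an allenyl sulfone. On the sulfinate side, S8, O6, C2, C7 and C5 form an unbranched chain of five atoms, with S8 and C5 at its two ends. On the sulfone side, C5, C7 and C2 form an allene, a run of three carbons linked by two consecutive double bonds. The new bond on the product side is C5-S8, which joins the two ends of the chain. The bond that is gone is C2-O6, and C2 stands in the product as a terminal methylene carbon with its two hydrogens. The C5-C7 triple bond drops to a double bond. C7-C2 rises to a double bond, and O6-S8 rises to a double bond. In the product, C5 carries the methoxy-substituted benzene ring and S8, while S8 carries the ethyl group, C5 and two doubly bonded oxygens, one of them O6. The stereo mark that S8 has in the reactant has no counterpart in the product as drawn. The energies are electronic, in the gas phase; by reaction energy is meant the difference between the reactant and the product, each at its lowest located minimum; both levels are run on one set of geometries, from B3LYP-D3(BJ)/def2-SVP. This step's reaction energy is 0.4 kcal/mol at B3LYP-D3(BJ)/def2-SVP and -12.1 kcal/mol at B3LYP-D3(BJ)/def2-TZVP: a shift of -12.5 kcal/mol; the two levels give the reaction energy opposite signs. Over 85 counted steps of this class, the shift has its median at -14.3 kcal/mol; -15.3 kcal/mol to -13.0 kcal/mol holds eight of ten; this step is among those counted and lies over that span. As to a further step of the class, the estimate of the reaction energy at B3LYP-D3(BJ)/def2-TZVP is the value at B3LYP-D3(BJ)/def2-SVP less 14.3 kcal/mol, with a margin of 1.3 kcal/mol, as far as that span reaches from the median; the margin is on the shift between the two levels alone, not on how accurate either level is. On this step: 0.4 kcal/mol less 14.3 kcal/mol gives -13.9 kcal/mol; the value computed at B3LYP-D3(BJ)/def2-TZVP is -12.1 kcal/mol, a gap of 1.8 kcal/mol, outside the margin; the rule aside, 12.5 kcal/mol separates the value at B3LYP-D3(BJ)/def2-SVP from the value at B3LYP-D3(BJ)/def2-TZVP.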